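What has to be made and what has to be broken in `CO[B:7](OC)[CH2:8][C:2]#[C:6]CC#N.C[CH:1]=[O:3]>>CO[B:7](OC)[O:3][C@@H:1](C)[C:6](CC#N)=[C:2]=[CH2:8]`? The bond C6-C1 forms, B7-O3 forms, and C8-B7 breaks. The drawing shows this as well: C2-C8 rises to a double bond and O3-C1 drops to a single bond. C6-C2 is triple in `COB(CC#CCC#N)OC` and double in `C=C=C(CC#N)[C@H](C)OB(OC)OC`. As drawn, from left to right, this step is a propargylboration of an aldehyde, in which the far end of the triple bond takes the carbonyl carbon over a ring of six.

A sceptic wants three things settled before trusting any single figure. How high is the barrier of this step? Which energy is meant when somebody names it? And how far does that figure depend on the method and the surroundings?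

To fix terms, what follows is electronic energy at ωB97M-V/def2-TZVP on geometries from B3LYP-D3(BJ)/def2-SVP in the gas phase wherever nothing else is named, with each barrier counted from the separated molecules. On those terms the saddle point carries a barrier of 7.8 kcal/mol in electronic energy above the separated molecules at ωB97M-V/def2-TZVP//B3LYP-D3(BJ)/def2-SVP in the gas phase. Is that bare figure all there is? With the zero-point energy counted, the calculation has a barrier of 9.3 kcal/mol in electronic energy with zero-point energy above the separated molecules at ωB97M-V/def2-TZVP//B3LYP-D3(BJ)/def2-SVP in the gas phase. Does heat content change the picture? Enthalpy brings a barrier of 8.1 kcal/mol in enthalpy above the separated molecules at ωB97M-V/def2-TZVP//B3LYP-D3(BJ)/def2-SVP in the gas phase. Next the free energy has to be known, and the answer is a barrier of 23.9 kcal/mol in free energy (harmonic, 1 atm) above the separated molecules at ωB97M-V/def2-TZVP//B3LYP-D3(BJ)/def2-SVP in the gas phase. For the geometry's own level, going from electronic energy to free energy (harmonic, 1 atm) at B3LYP-D3(BJ)/def2-SVP in the gas phase raises the barrier, counted from the separated molecules, by 16.1 kcal/mol. What about the low modes, which the harmonic treatment handles one way and Grimme's another? Their other treatment yields a barrier of 23.4 kcal/mol in free energy (low modes after Grimme, 1 atm) above the separated molecules at ωB97M-V/def2-TZVP//B3LYP-D3(BJ)/def2-SVP in the gas phase.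

The standard state is the reference concentration or pressure assigned to each species, and the free energy of a dissolved species refers to a fixed molar concentration. What changes when the reference is that concentration? With the harmonic treatment, the molar reference yields a barrier of 22.0 kcal/mol in free energy (harmonic, 1 M) above the separated molecules at ωB97M-V/def2-TZVP//B3LYP-D3(BJ)/def2-SVP in the gas phase. With the low-mode treatment it yields a barrier of 21.5 kcal/mol in free energy (low modes after Grimme, 1 M) above the separated molecules at ωB97M-V/def2-TZVP//B3LYP-D3(BJ)/def2-SVP in the gas phase.

Now hold the geometries fixed and ask what the method does to the electronic energy. The barrier in electronic energy above the separated molecules in the gas phase, always with the saddle point and the minima on both sides as optimised at B3LYP-D3(BJ)/def2-SVP, comes to 2.2 kcal/mol at B3LYP-D3(BJ)/def2-SVP, 7.8 kcal/mol at B3LYP-D3(BJ)/def2-TZVP, 5.8 kcal/mol at M06-2X/6-311+G(d,p), 6.2 kcal/mol at ωB97X-D/def2-SVP and 7.8 kcal/mol at ωB97M-V/def2-TZVP. Each change can also be set against the geometry's own level. The first comparison keeps the same functional: going from B3LYP-D3(BJ)/def2-SVP to B3LYP-D3(BJ)/def2-TZVP//B3LYP-D3(BJ)/def2-SVP, in electronic energy in the gas phase, raises the barrier, counted from the separated molecules, by 5.6 kcal/mol. A second comparison changes functional and basis set: going from B3LYP-D3(BJ)/def2-SVP to M06-2X/6-311+G(d,p)//B3LYP-D3(BJ)/def2-SVP, in electronic energy in the gas phase, raises the barrier, counted from the separated molecules, by 3.6 kcal/mol. A third changes the functional alone: going from B3LYP-D3(BJ)/def2-SVP to ωB97X-D/def2-SVP//B3LYP-D3(BJ)/def2-SVP, in electronic energy in the gas phase, raises the barrier, counted from the separated molecules, by 4.0 kcal/mol.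

Last, does a continuum around the molecules matter? For the first solvent, going from the gas phase to a conductor-like polarizable continuum model of acetonitrile at B3LYP-D3(BJ)/def2-SVP, in electronic energy, raises the barrier, counted from the separated molecules, by 1.5 kcal/mol. With its second model, going from the gas phase to the SMD (solvation model based on density) continuum model of acetonitrile at B3LYP-D3(BJ)/def2-SVP, in electronic energy, raises the barrier, counted from the separated molecules, by 1.8 kcal/mol. For the other solvent, going from the gas phase to a conductor-like polarizable continuum model of toluene at B3LYP-D3(BJ)/def2-SVP, in electronic energy, moves the barrier, counted from the separated molecules, by 0.9 kcal/mol, which counts as about the same. With its second model, going from the gas phase to the SMD (solvation model based on density) continuum model of toluene at B3LYP-D3(BJ)/def2-SVP, in electronic energy, raises the barrier, counted from the separated molecules, by 1.8 kcal/mol.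

Where, finally, does the step lead? The step shows a reaction energy in electronic energy between the minima at the two ends of the path at ωB97M-V/def2-TZVP//B3LYP-D3(BJ)/def2-SVP in the gas phase that comes to -35.2 kcal/mol. It also shows a reaction energy in electronic energy between the minima at the two ends of the path at B3LYP-D3(BJ)/def2-SVP in the gas phase that comes to -35.5 kcal/mol.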